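The bonds to be broken in `C[n:6]1[n:3][c:2](-c2ccccc2F)[o:5][c:8]1=O>>C[N-:6][N+:3]#[C:2]c1ccccc1F.O=[C:8]=[O:5]` are C2-O5 and N6-C8, and no bond has to be made between atoms that start out apart. As drawn, from left to right, this step is a loss of carbon dioxide from a 1,3,4-oxadiazol-2(3H)-one to a nitrile imine. The reactant, `C[n:6]1[n:3][c:2](-c2ccccc2F)[o:5][c:8]1=O`, is a five-membered ring that runs N6, N3, C2, O5, C8 and back to N6. N6 bears the methyl group. C2 bears the fluorophenyl group, with the fluorine on the ring carbon next to the point of attachment. C8 bears a carbonyl oxygen outside the ring, which puts three heteroatoms on that carbon: N6, O5 and the carbonyl oxygen. N3 carries no substituent and is joined only to N6 and C2, with a double bond to C2 as drawn. O5 is the ring oxygen, bridging C2 and C8. No ring atom carries a hydrogen, and the reactant has no formal charges.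

Cutting C2-O5 and N6-C8 opens the ring and leaves two fragments. One holds C8, O5 and the carbonyl oxygen. There C8-O5 rises to a double bond, which gives carbon dioxide, `O=[C:8]=[O:5]`, with C8 between its two oxygens. The other fragment, `C[N-:6][N+:3]#[C:2]c1ccccc1F`, is an open chain of N6, N3 and C2, with the methyl group and the fluorophenyl group at its two ends. In it, N6 carries a formal negative charge, N3 carries a formal positive charge, and C2-N3 is drawn as a triple bond. The two charges cancel, leaving this product neutral overall.

Barriers from the reactant at its lowest located minimum, in electronic energy, in the gas phase, on geometries optimised at B3LYP-D3(BJ)/def2-SVP. 52.9 kcal/mol at B3LYP/def2-SVP, 53.0 kcal/mol at B3LYP-D3(BJ)/def2-SVP: this step's barrier moves by +0.1 kcal/mol between the two. Among the 83 steps of its class computed alike the median move is +0.1 kcal/mol; between -0.2 kcal/mol and +0.2 kcal/mol lie eight of ten: this step lies inside that span. Between B3LYP/def2-SVP and B3LYP-D3(BJ)/def2-SVP the class's median move is small, +0.1 kcal/mol: on a next step of this class computed alike it is the allowance that counts: 0.3 kcal/mol around the barrier at B3LYP/def2-SVP with the median added, as in eight of ten or more of these steps. For this step the sum is 53.0 kcal/mol and the barrier at B3LYP-D3(BJ)/def2-SVP 53.0 kcal/mol: 0.0 kcal/mol apart, within the allowance; taken as it is, the barrier at B3LYP/def2-SVP misses that at B3LYP-D3(BJ)/def2-SVP by 0.1 kcal/mol; this step is one of the 83 steps counted.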